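`C[C:3](=O)[O:1]/[CH:2]=[CH:9]\[CH:8]=[N:6]\c1ccccc1Cl`

You have to make N6-C3 and you have to break O1-C3, so keep those two bonds in view as you read the reaction as drawn: `C[C:3](=O)[O:1]/[CH:2]=[CH:9]\[CH:8]=[N:6]\c1ccccc1Cl>>C[C:3](=O)[N:6](c1ccccc1Cl)/[CH:8]=[CH:9]\[CH:2]=[O:1]`. The step drawn here, read from left to right, is a 1,5-shift of an acyl group from oxygen to nitrogen.

What do you have on the left? You have an ester of acetic acid, and its single-bonded oxygen, O1, is attached to C2. C2 bears one hydrogen and shares a double bond with C9. C9 is joined by a single bond to C8, which bears one hydrogen and shares a double bond with N6, and that end of the molecule is an imine. On N6 you find a phenyl ring with a chlorine on the ring carbon next to the one bonded to N6.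

And what do you have on the right? Two new functions appear, an amide at one end and an aldehyde at the other. N6 is now the amide nitrogen, bonded to three carbons: C3, C8 and the ring carbon, with no hydrogen on it. C3 is the carbonyl carbon of the acetyl group, and it carries a methyl group and a doubly bonded oxygen. O1 now has one bonding partner, C2, the aldehyde carbon.

Which other bonds must you redraw? C2-O1 rises to a double bond, and C9-C2 drops to a single bond. C8-C9 rises to a double bond, and N6-C8 drops to a single bond.

Both levels are run on one set of geometries, from B3LYP-D3(BJ)/def2-SVP; all energies are electronic energies in the gas phase; each reaction energy is taken between the reactant and the product, each at its lowest located minimum. At B3LYP-D3(BJ)/def2-SVP this step's reaction energy is -7.6 kcal/mol; at B3LYP-D3(BJ)/def2-TZVP it is -6.1 kcal/mol: the reaction energy shifts by +1.5 kcal/mol. In this class, with 156 steps counted, the median shift is +1.5 kcal/mol and eight of ten fall between +0.6 kcal/mol and +2.4 kcal/mol; this step, one of those counted, lies inside that span. For a further step of this class, its reaction energy at B3LYP-D3(BJ)/def2-SVP plus 1.5 kcal/mol stands for the one at B3LYP-D3(BJ)/def2-TZVP, usually to within 0.9 kcal/mol, as far as that span reaches from the median; that margin is on the change of level alone. On this step -7.6 kcal/mol plus 1.5 kcal/mol gives -6.1 kcal/mol, which is the value computed at B3LYP-D3(BJ)/def2-TZVP to the tenth.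

How often such an estimate holds was counted on some computed cases of the class; for further cases it may hold less often.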